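In the drawing, `C[C:10](=[O:1])[CH:7]=[C:3]=[O:2].COC(OC)[CH:6]=[O:8]>>COC(OC)[C@H:6]1[O:1][C:10](C)=[CH:7][C:3](=[O:2])[O:8]1`, a methyl group and a ketone oxygen sit on C10, next to the ketene unit, while the aldehyde carbon C6 sits next to a carbon that carries two methoxy groups. As drawn, from left to right, this step is a [4+2] cycloaddition of an alpha-oxoketene with a carbonyl compound to a 1,3-dioxin-4-one.

Two molecules stand on the left. In the oxoketene, C10 is joined through C7, which bears one hydrogen, to the ketene carbon C3, and C3 carries the oxygen O2. In the aldehyde, C6 carries one hydrogen and the oxygen O8, and its remaining bond goes to the dimethoxymethyl carbon. One molecule stands on the right, with a six-membered ring made up of C6, O1, C10, C7, C3 and O8. O1-C6 forms between the ketone oxygen and the aldehyde carbon, and C3-O8 forms between the ketene carbon and the aldehyde oxygen. No pair of atoms joined on the left is parted on the right. O1-C10 drops to a single bond, C7-C3 drops to a single bond, C6-O8 drops to a single bond, and C10-C7 rises to a double bond. In the product, C3 is a carbonyl carbon with O2 outside the ring. C6 lies between the two ring oxygens and is a stereocentre, drawn with one configuration.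

Both levels are run on one set of geometries, from B3LYP-D3(BJ)/def2-SVP; all energies are electronic energies in the gas phase; reaction energies are differences between the separate, relaxed molecules of the two sides. This step's reaction energy is -35.4 kcal/mol at B3LYP-D3(BJ)/def2-SVP and -27.2 kcal/mol at B3LYP-D3(BJ)/def2-TZVP; the shift is +8.2 kcal/mol. Among the 473 steps counted for this class, the shift has a median of +7.6 kcal/mol, eight of ten from +6.4 kcal/mol to +9.2 kcal/mol; among those counted, this step lies inside that span. With a further step of this class in hand, the reaction energy at B3LYP-D3(BJ)/def2-TZVP is estimated as the one at B3LYP-D3(BJ)/def2-SVP plus 7.6 kcal/mol, allowing 1.6 kcal/mol, as far as that span reaches from the median; that margin is on the change of level alone. This step by the rule: -35.4 kcal/mol plus 7.6 kcal/mol comes to -27.8 kcal/mol; at B3LYP-D3(BJ)/def2-TZVP the calculation gives -27.2 kcal/mol, a gap of 0.6 kcal/mol, inside the margin. B3LYP-D3(BJ)/def2-TZVP puts this step's reaction energy too high: on the same geometries ωB97M-V/def2-TZVP gives -33.3 kcal/mol.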